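Student: What does this step do, how high is its barrier, and what does its transition state look like: `CC(C)CC[CH2:5][c:1]1[n:8][o:9][c:4](=O)[o:6]1>>CC(C)CC[CH2:5][N:8]=[C:1]=[O:6].O=[C:4]=[O:9]`?

Tutor: The forecaster pictured a ring falling apart, with the alkyl chain walking from C1 to N8 as carbon dioxide left. Before following that thought, let us read the drawing slowly, atom by atom. The ring on the left has five members. Around it stand C1, N8, O9, C4 and O6 in that sequence. C1 carries the chain through C5, and C4 carries a carbonyl oxygen outside the ring. On the right, C5 sits on N8, N8 is joined to C1, and C1 holds O6. The atoms C4 and O9 leave as carbon dioxide with the carbonyl oxygen. One bond forms, C5-N8, and three break: C5-C1, N8-O9 and C4-O6. C1-O6 and O9-C4 each rise to a double bond.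

The step drawn here, read from left to right, is a loss of carbon dioxide from a dioxazolone to an isocyanate (the Lossen type).

Now back to the forecast, and to what a reader of these structures would say. The forecaster reasoned that expelling carbon dioxide and forming two cumulated double bonds would supply a very large driving force. It concluded that the transition state should resemble the reactant and stand early along the coordinate. The forecaster guessed a figure for the barrier from what thermal opening of the ring should cost. It expected C4-O6 to be stretched only moderately, since the carbon dioxide fragment should still be partly held. It expected C5-N8 to be still long, since the migrating carbon should only need to lean toward nitrogen once the ring had loosened.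

Now the calculation, one question at a time, starting from the geometry of the saddle point. The optimised structure carries a single imaginary frequency of 409i cm-1. The path has a single stage. Take the bond that forms, where the saddle point has C5-N8 at 2.21 Å at the transition state. The forecast of 2.35 Å for C5-N8 was 0.14 Å too long, which counts as a hit. At the other end of the path the same bond stands as C5-N8 at 1.44 Å at the product end of the path. The ring bond to O6 comes next: along the path we pass from C4-O6 at 1.39 Å at the reactant end of the path to C4-O6 at 2.19 Å at the transition state. The forecast of 1.75 Å for C4-O6 was 0.44 Å too short. The nitrogen-oxygen bond goes from N8-O9 at 1.41 Å at the reactant end of the path to N8-O9 at 1.94 Å at the transition state. The bond from the chain to C1 goes from C5-C1 at 1.48 Å at the reactant end of the path to C5-C1 at 1.57 Å at the transition state.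

For the next question we need bond orders and charges. The charges are IAO charges and the bond orders are of Wiberg's kind, in the IAO basis, at B3LYP-D3(BJ)/def2-SVP. The saddle point has a C5-N8 bond order of 0.15 at the transition state and a C5-C1 bond order of 0.81. Of the ring bonds that break, it has an N8-O9 bond order of 0.34 and a C4-O6 bond order of 0.17. On the way to double bonds stand a C1-O6 bond order of 1.52 and an O9-C4 bond order of 1.69. C5-N8 has covered 14% of the way to its product bond order, and C5-C1 has covered 20% of the way to its product bond order. N8-O9 has covered 66% of the way to its product bond order, and C4-O6 has covered 83% of the way to its product bond order. On average the four forming and breaking bonds stand at 46% of their change in bond order. As for where the saddle point stands on the path, the blind forecast that the transition state would be early does not hold: this is a central transition state. Along the path N8-O9 changes before C5-C1, and along the path C5-N8 lags behind C4-O6.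

The charges on the ring oxygens come next. The path moves from -0.30 e on O6 at the reactant end of the path to -0.48 e on O6 at the transition state. It also moves from -0.22 e on O9 at the reactant end of the path to -0.30 e on O9 at the transition state.

Now the energies. Unless something else is named, an energy here is an enthalpy at B3LYP-D3(BJ)/def2-TZVP on geometries from B3LYP-D3(BJ)/def2-SVP in the gas phase, and a barrier is counted from the reactant at its lowest located minimum. The step as drawn comes with a -44.2 kcal/mol reaction energy in enthalpy between the separate, relaxed molecules of the two sides at B3LYP-D3(BJ)/def2-TZVP//B3LYP-D3(BJ)/def2-SVP in the gas phase. Before the height itself, take the medium. Going from the gas phase to a conductor-like polarizable continuum model of toluene at B3LYP-D3(BJ)/def2-SVP, in electronic energy, moves the barrier, counted from the reactant at its lowest located minimum, by 0.5 kcal/mol, which counts as about the same. Going from the gas phase to a conductor-like polarizable continuum model of acetonitrile at B3LYP-D3(BJ)/def2-SVP, in electronic energy, moves the barrier, counted from the reactant at its lowest located minimum, by 1.0 kcal/mol, which counts as about the same. Last comes the climb itself. On the geometries optimised at B3LYP-D3(BJ)/def2-SVP, the saddle point's and those of the minima on both sides, the barrier in enthalpy above the reactant at its lowest located minimum in the gas phase comes to 35.7 kcal/mol at B3LYP-D3(BJ)/def2-SVP, 35.6 kcal/mol at B3LYP-D3(BJ)/6-31G(d), 41.6 kcal/mol at PBE0-D3(BJ)/def2-TZVP, 40.4 kcal/mol at ωB97X-D/def2-TZVP and 32.4 kcal/mol at B3LYP-D3(BJ)/def2-TZVP. The blind forecast of 34.0 kcal/mol for the barrier in enthalpy above the reactant at its lowest located minimum at B3LYP-D3(BJ)/def2-TZVP//B3LYP-D3(BJ)/def2-SVP in the gas phase was 1.6 kcal/mol too high, which counts as a hit. For steps of this kind the more reliable ωB97M-V/def2-TZVP puts the reaction energy about 7 kcal/mol higher than B3LYP-D3(BJ)/def2-TZVP does, which would make it about -37 kcal/mol in enthalpy for this step.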